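The bonds to be made and broken stand in `FC(F)(F)[C:5]#[CH:4].C[B:2](C)[Cl:1]>>C[B:2](C)/[CH:4]=[C:5](/C(F)(F)F)[Cl:1]`: C4-B2 forms, C5-Cl1 forms, and B2-Cl1 breaks. As drawn, from left to right, this step is a haloboration of an alkyne, boron and the halogen adding to one side over four centres.

What are the two molecules on the left? One is `[CH:4]#[C:5]C(F)(F)F`, a terminal alkyne: a triple bond joins C4 and C5, C4 carries a hydrogen, and C5 carries the trifluoromethyl group. The other is `C[B:2](C)[Cl:1]`, chlorodimethylborane, in which B2 holds two methyl groups and Cl1.

What stands on the right? One molecule, `C[B:2](C)/[CH:4]=[C:5](\[Cl:1])C(F)(F)F`, an alkenylborane with a chlorine on the alkene. C4-C5 is drawn there as a double bond.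

Which carbon takes which atom? B2 is bonded to C4, the carbon with the hydrogen, and Cl1 passes from B2 to C5, the carbon with the trifluoromethyl group.

What surrounds the reacting atoms in the product? C4 bears boron and hydrogen, C5 bears chlorine and the trifluoromethyl group, and B2 has three carbon neighbours: C4 and the two methyl carbons. B2 and the trifluoromethyl group stand trans across C4-C5, and B2 and Cl1 stand cis.

Only the level of the energy changes: the geometries are those of B3LYP-D3(BJ)/def2-SVP; all energies are electronic energies in the gas phase; each reaction energy is taken between the separate, relaxed molecules of the two sides.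

This step's reaction energy reads -16.2 kcal/mol at M06-2X/def2-TZVP and -17.0 kcal/mol at ωB97M-V/def2-TZVP; the shift is -0.8 kcal/mol.

In this class, with 62 steps counted, the shift has its median at -1.2 kcal/mol; -1.7 kcal/mol to -0.5 kcal/mol holds eight of ten; this step is among those counted and lies inside that span.

Given a further step of the class, the reaction energy at ωB97M-V/def2-TZVP is estimated as the one at M06-2X/def2-TZVP less 1.2 kcal/mol; the margin is 0.7 kcal/mol (how far the span above reaches from its median); the margin tells how well the one level can stand in for the other in this class, not how accurate either is.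

For this step the rule yields -16.2 kcal/mol less 1.2 kcal/mol, that is -17.4 kcal/mol; the calculation at ωB97M-V/def2-TZVP has -17.0 kcal/mol; the difference, 0.4 kcal/mol, is inside the margin.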